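What the forecaster could see was a drawing of the reactant and products, and which bonds form and break. It could see no barrier, no length and no bond order from any calculation.

The step is `C[CH2:7][S:4][S@@:6](C#N)=[O:3]>>C[CH:7]=[S:4].N#C[S:6][OH:3]`.

The step drawn here, read from left to right, is a syn elimination of a thiosulfinate over five centres, giving a thiocarbonyl compound and a sulfenic acid.

What does the drawing itself say? C7 carries a methyl group and two hydrogens, and H7 is one of them. C7 is bonded to S4, S4 is bonded to S6, and S6 carries O3 and the cyano group. H7-O3 forms, while H7-C7 and S4-S6 break. C7-S4 rises to a double bond, and S6-O3 drops to a single bond. Going from H7 through C7, S4 and S6 to O3 and back to H7 closes a ring of five atoms.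

How hard should this be? The forecaster judged that S4-S6 would be the weak point of the molecule. It reasoned that the oxygen and the cyano group on S6 would pull density out of that bond. It thought that the adjacent S4 would activate H7. The cyano group was thought to make O3 somewhat less basic, which should slightly disfavour the proton transfer. The forecaster concluded that the weak sulfur-sulfur bond should outweigh this and that the barrier should be eased by it. The forecaster guessed a figure for the barrier on these lines.

What should the transition state look like? The forecaster pictured H7 in mid-transfer between C7 and O3. It expected S4-S6 to be stretched moderately and to stay short of full cleavage. Bond making and bond breaking should progress together, so the saddle point should lie centrally on the path.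

Now the calculation, and the shape of its path. The path runs in one stage.

How high is the pass? The setting, unless another is named: free energy (harmonic, 1 M), ωB97M-V/def2-TZVP//B3LYP-D3(BJ)/def2-SVP, the gas phase, with a barrier measured from the minimum at the reactant end of the path. The calculation gives a barrier that comes to 24.6 kcal/mol in free energy (harmonic, 1 M) above the minimum at the reactant end of the path at ωB97M-V/def2-TZVP//B3LYP-D3(BJ)/def2-SVP in the gas phase. The blind forecast of 25.0 kcal/mol for the barrier in free energy (harmonic, 1 M) above the minimum at the reactant end of the path at ωB97M-V/def2-TZVP//B3LYP-D3(BJ)/def2-SVP in the gas phase proved 0.4 kcal/mol too high, which counts as a hit.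

And what does the whole step yield in energy? The two products come with a reaction energy of -1.5 kcal/mol in free energy (harmonic, 1 M) between the minima at the two ends of the path at ωB97M-V/def2-TZVP//B3LYP-D3(BJ)/def2-SVP in the gas phase.

Where does the hydrogen stand at the pass? H7 begins on C7, with H7-C7 measuring 1.10 Å at the reactant end of the path, and ends on O3, with H7-O3 measuring 0.99 Å at the product end of the path. The optimised transition state has H7-C7 measuring 1.32 Å at the transition state and H7-O3 measuring 1.28 Å. The forecast of 1.30 Å for H7-O3 proved 0.02 Å too long, which counts as a hit.

What of the sulfur-sulfur bond? S4-S6 enters the step with S4-S6 measuring 2.19 Å at the reactant end of the path, and the saddle structure has S4-S6 measuring 2.63 Å at the transition state. The forecast of 2.60 Å for S4-S6 proved 0.03 Å too short, which counts as a hit.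

What do the bond orders say? Bond orders are Wiberg bond orders in the IAO basis and charges are IAO charges, at B3LYP-D3(BJ)/def2-SVP. The computed structure has a bond order of 0.47 for H7-C7 at the transition state, a bond order of 0.40 for H7-O3 and a bond order of 0.36 for S4-S6. The two bonds that survive the step come in with a bond order of 1.37 for C7-S4 and a bond order of 1.12 for S6-O3.

How is charge spread over the ends of the sulfur-oxygen bond? The starting structure has a charge of 1.04 e on S6 at the reactant end of the path and a charge of -0.76 e on O3. The saddle structure has a charge of 0.78 e on S6 at the transition state and a charge of -0.63 e on O3.

Where on the path, then, does the saddle point lie? H7-O3 has covered 52% of the way to its product bond order. H7-C7 has covered 48% of the way to its product bond order. S4-S6 has covered 53% of the way to its product bond order. The three forming and breaking bonds have made 51% of their change in bond order on average. The computed path also has a synchronicity of 0.97 at the transition state. The blind forecast that the transition state would be central holds: the saddle point is central.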